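`CC(C)[C:5]#[N+:6][N-:3]/[C:1](C)=[N:9]/c1ccccc1`

In the open-chain reactant, C5 carries an isopropyl group and is triply bonded to N6, which bears a formal positive charge. N3 stands next to N6, bears a formal negative charge and is singly bonded to C1. C1 carries a methyl group and is doubly bonded to N9, and N9 carries a phenyl group. The atoms C5, N6, N3, C1 and N9 form a chain of five, with the isopropyl-bearing carbon at one end and the phenyl-bearing nitrogen at the other. The reaction as drawn is `CC(C)[C:5]#[N+:6][N-:3]/[C:1](C)=[N:9]/c1ccccc1>>CC(C)[c:5]1[n:9](-c2ccccc2)[c:1](C)[n:3][n:6]1`. As drawn, from left to right, this step is a ring closure of an N-imidoyl nitrile imine to a 4H-1,2,4-triazole. One bond forms in the drawing, C5-N9, and it joins the two ends of that chain. The drawn product holds a five-membered ring and carries no formal charges. In it, C5 still carries the isopropyl group, C1 the methyl group and N9 the phenyl group, and N3 and N6 remain neighbours. No hydrogen atom moves between the two sides of the drawing. The account of the path concerns C5 and N9 and the bond between them.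

For the numbers along the way, by bond order is meant the Wiberg bond order in the IAO basis, by charge the IAO charge. In the same way, energies are given in electronic energy at B3LYP-D3(BJ)/def2-SVP in the gas phase and a barrier is counted from the minimum at the reactant end of the path, unless something else is named. Where does the transition state lie on the path? The transition state comes at 11% of the stretch of the path in which the bonds change. How far has the bond change come at that point? Judged by how far the bond change has come at the transition state, 9% (under 40% early, over 60% late), the transition state is early; the per cent of the stretch says where it lies on the way, which is another measure. How high is the barrier? The climb comes out as a 3.8 kcal/mol barrier in electronic energy above the minimum at the reactant end of the path at B3LYP-D3(BJ)/def2-SVP in the gas phase. Beside it stands a 2.6 kcal/mol barrier in electronic energy above the minimum at the reactant end of the path at ωB97M-V/def2-TZVP//B3LYP-D3(BJ)/def2-SVP in the gas phase. The path runs in one stage. Where do C5 and N9 stand beyond that saddle point? At 26% of the stretch of the path in which the bonds change, the electronic energy at B3LYP-D3(BJ)/def2-SVP in the gas phase is 3.1 kcal/mol above the minimum at the reactant end of the path, with C5-N9 at 2.34 Å (bond order 0.26). At which point of the stretch does the new bond reach the middle of its change? C5-N9 reaches half of its change at 55% of the stretch of the path in which the bonds change. Looking once more at C5-N9, at 96% of the stretch of the path in which the bonds change, the electronic energy at B3LYP-D3(BJ)/def2-SVP in the gas phase is 34.0 kcal/mol below the minimum at the reactant end of the path, with C5-N9 at 1.49 Å (bond order 1.09). The path goes on beyond the point at 96% of that stretch: the energy there is still 17.2 kcal/mol above the minimum at the product end of the path. For the step as a whole, the calculation gives a reaction energy of -51.2 kcal/mol in electronic energy between the minima at the two ends of the path at B3LYP-D3(BJ)/def2-SVP in the gas phase.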